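Question: what does "the barrier" mean for the exo cycloaddition of `CC[c:2]1[cH:5][cH:3][cH:4]o1` with `[CH2:1]=[CH:7]C=O`, its aldehyde group s-cis to the reacting double bond beside it, to give `CC[C@]12C=C[C@H](C[C@H]1C=O)O2`, and which numbers can carry that name?

Start from the drawn structures. C2 of the five-membered ring carries an ethyl group and sits next to the ring oxygen, as does C4, which carries only a hydrogen. C7 of the second molecule bears the aldehyde group, and C1 is its methylene end. C2-C7 forms and C4-C1 forms, so the reacting atoms close a ring of six atoms. C5-C3 rises to a double bond, and C7-C1 drops to a single bond.

The forecaster reasoned that the aldehyde group would speed the addition compared with a plain alkene. It reasoned that the ring's special stabilisation would have to be given up partly on the way to the saddle point. The forecaster judged that the quaternary centre arising at C2 and the exo approach would add to the cost. For the reaction energy it reasoned that the change of two pi bonds into two sigma bonds should be offset in part by the same surrender of ring stabilisation.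

A convention comes before any energy: what follows is electronic energy at ωB97M-V/def2-TZVP on geometries from B3LYP-D3(BJ)/def2-SVP in the gas phase wherever nothing else is named, with each barrier counted from the separated molecules. The calculation gives a 17.7 kcal/mol barrier in electronic energy above the separated molecules at ωB97M-V/def2-TZVP//B3LYP-D3(BJ)/def2-SVP in the gas phase. On the height of the saddle point: the blind forecast of 18.5 kcal/mol for the barrier in electronic energy above the separated molecules at ωB97M-V/def2-TZVP//B3LYP-D3(BJ)/def2-SVP in the gas phase came out 0.8 kcal/mol too high, which counts as a hit. The two sides of the equation are linked by a reaction energy in electronic energy between the separate, relaxed molecules of the two sides at ωB97M-V/def2-TZVP//B3LYP-D3(BJ)/def2-SVP in the gas phase that comes to -13.2 kcal/mol. The blind forecast of -12.5 kcal/mol for the reaction energy in electronic energy between the separate, relaxed molecules of the two sides at ωB97M-V/def2-TZVP//B3LYP-D3(BJ)/def2-SVP in the gas phase came out 0.7 kcal/mol too high, which counts as a hit.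

Now the kind of energy. With the vibrational ground level included, going from electronic energy to electronic energy with zero-point energy at B3LYP-D3(BJ)/def2-SVP in the gas phase raises the barrier, counted from the separated molecules, by 1.8 kcal/mol. The enthalpy of activation is the difference in heat content between the saddle point and the starting point, that is, the electronic energy with zero-point and thermal terms. For that step, going from electronic energy to enthalpy at B3LYP-D3(BJ)/def2-SVP in the gas phase moves the barrier, counted from the separated molecules, by 0.9 kcal/mol, which counts as about the same. Free energy at the molar standard state leads to a 30.7 kcal/mol barrier in free energy (harmonic, 1 M) above the separated molecules at ωB97M-V/def2-TZVP//B3LYP-D3(BJ)/def2-SVP in the gas phase. The other treatment of the low modes yields a 30.9 kcal/mol barrier in free energy (low modes after Grimme, 1 M) above the separated molecules at ωB97M-V/def2-TZVP//B3LYP-D3(BJ)/def2-SVP in the gas phase.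

Last, the starting point of the count. Taking the other zero, the computed result is a 20.9 kcal/mol barrier in electronic energy above the complex of the two partners at ωB97M-V/def2-TZVP//B3LYP-D3(BJ)/def2-SVP in the gas phase.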